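In `Cl[C:4]([CH:5]=[CH2:3])=[CH2:1].C1CC1[CH:9]=[O:6]>>Cl[C:4]1=[CH:5][CH2:3][O:6][C@H:9](C2CC2)[CH2:1]1` a chlorine atom sits on C4, an inner carbon of the diene next to its methylene end C1, and a cyclopropyl group sits on C9, the aldehyde carbon. The step drawn here, read from left to right, is a hetero-Diels-Alder reaction of a diene with a heterodienophile. The diene `[CH2:3]=[CH:5][C:4](=[CH2:1])Cl` is a chlorobutadiene: its chain runs C1, C4, C5, C3, with a double bond between C1 and C4, a double bond between C5 and C3, and a single hydrogen on C5. The heterodienophile `[O:6]=[CH:9]C1CC1` is cyclopropanecarbaldehyde, with a double bond between C9 and O6 and a single hydrogen on C9. The right side holds one molecule, `Cl[C:4]1=[CH:5][CH2:3][O:6][C@H:9](C2CC2)[CH2:1]1`, a dihydropyran whose six-membered ring runs O6, C9, C1, C4, C5, C3. Two bonds are new on the product side: C1-C9 forms between a methylene end of the diene and the carbonyl carbon, and C3-O6 forms between the other methylene end and the carbonyl oxygen. No link between two atoms is lost outright. C1-C4, C5-C3 and C9-O6 each drop to a single bond, and C4-C5 rises to a double bond. C9 is drawn in the product with a defined configuration. A reaction energy is the difference between the separate, relaxed molecules of the two sides; the energies are electronic, in the gas phase; one set of geometries, optimised at B3LYP-D3(BJ)/def2-SVP, serves both levels. This step's reaction energy reads -19.2 kcal/mol at B3LYP/def2-SVP and -25.0 kcal/mol at B3LYP-D3(BJ)/def2-SVP; the shift is -5.8 kcal/mol. Among the 648 steps counted for this class, shifts run from -8.3 kcal/mol to -5.1 kcal/mol in eight cases of ten, with a median of -6.7 kcal/mol; this step is among those counted and lies inside that span. As to a further step of the class, the class's rule gives that step's reaction energy at B3LYP-D3(BJ)/def2-SVP as the one at B3LYP/def2-SVP less 6.7 kcal/mol, with a margin of 1.6 kcal/mol (how far that span reaches from its median); what the margin covers is the shift's spread among the counted steps, not the error of either level. On this step: -19.2 kcal/mol less 6.7 kcal/mol gives -25.9 kcal/mol; the value computed at B3LYP-D3(BJ)/def2-SVP is -25.0 kcal/mol; the two values lie 0.9 kcal/mol apart, inside the margin.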